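`CCOC(=O)c1c[n:2]c2cc(C)nn2c1O.C(=C)[CH2:6][Br:9]`

The bonds at issue are N2-C6 and C6-Br9, in the step `CCOC(=O)c1c[n:2]c2cc(C)nn2c1O.C(=C)[CH2:6][Br:9]>>O=C(c1c[n+:2]([CH2:6]C=C)c2n(nc(C)c2)c1O)OCC.[Br-:9]`. N2-C6 forms and C6-Br9 breaks. N2 is a ring nitrogen of the substrate: it belongs to the six-membered ring, which shares a carbon and a nitrogen with a five-membered ring and carries the ester group and the hydroxyl group, while the methyl group stands on the five-membered ring. C6 is the methylene carbon of the allyl bromide, bonded to Br9 and to the vinyl group. The reactants are two neutral molecules; in the products N2 bears a formal positive charge and the allyl group, and Br9 is a bromide anion. In kind, the step is a substitution of halide by a pyridine-type nitrogen.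

How high is the barrier of this step, and what does that number refer to? Does it stay the same when the kind of energy changes, and when the zero of the count changes?

For this discussion, values are gas-phase electronic energy, counted from the isolated molecules, if nothing else is said. The coordinates and energies were computed with OrbMol v2, a neural network potential. The calculation finds for this saddle point a barrier of 28.6 kcal/mol, in electronic energy, above the separated molecules. The path was followed from a single initial conformer.

The kind of energy comes next. In the treatment of low modes after Grimme, the entropy of each vibration lies between that of a harmonic oscillator and that of a free rotor, the softer the vibration the closer to the rotor, while zero-point energy and enthalpy stay harmonic. Free energy treated in this way gives a barrier of 41.9 kcal/mol, in free energy (298 K, 1 atm, low modes treated after Grimme), above the isolated molecules. Free energy in place of electronic energy raises the barrier measured from the separate molecules by 13.3 kcal/mol.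

Now the zero of the count. Two partners offer two choices of zero, and the saddle point itself is the same for both. The second choice gives a barrier of 35.1 kcal/mol, in electronic energy, above the complex of the two partners. The electronic barrier is 6.5 kcal/mol higher from the complex of both partners than from the isolated molecules. For free energy, the second choice gives a barrier of 35.5 kcal/mol, in free energy, above the partners' complex. The potential imitates ωB97M-V with def2-TZVPD.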